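`COC(=O)c1ccc(-[n:5]2[n:8][cH:2][n:6][n:4]2)cc1`

Take nothing on trust, and start with what is drawn. The reactant holds a five-membered ring of four nitrogens and one carbon. N5 carries a benzene ring whose para position bears the methyl ester. C2 carries a hydrogen and sits between N8 and N6, while N4 and N6 are bonded to each other and to N5 and C2 within the ring. The reaction as drawn is `COC(=O)c1ccc(-[n:5]2[n:8][cH:2][n:6][n:4]2)cc1>>COC(=O)c1ccc([N-:5][N+:8]#[CH:2])cc1.[N:6]#[N:4]`. As drawn, from left to right, this step is a loss of dinitrogen from a 2-substituted tetrazole to a nitrile imine. Two bonds must break, C2-N6 and N5-N4; N4 and N6 stay joined and leave as dinitrogen. In the drawn product, C2 and N8 share a triple bond and N5 carries the negative charge.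

From these structures the forecaster pictured one concerted motion through a single transition state, with no intermediate on the way. The forecaster reasoned that the price would be the loss of the ring's stabilisation and the creation of a high-energy dipole. The dinitrogen that forms should repay only part of that cost, and it guessed a figure for the barrier from that balance. The forecaster judged N5-N4 intrinsically weaker than C2-N6, so it expected N5-N4 to stretch first and C2-N6 to lag as the dinitrogen unit swings away. Breaking N5-N4 should also place charge on N5, where the aryl ring and the ester group could spread it. The forecaster assumed an endothermic step, so it expected a transition state resembling the products, late on the path with both bonds already long.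

Before any number is trusted, note that unless something else is named, an energy here is an electronic energy at B3LYP-D3(BJ)/def2-SVP in the gas phase and a barrier is counted from the minimum at the reactant end of the path. By bond order is meant the Wiberg bond order in the IAO basis, by charge the IAO charge. Where do C2-N6 and N5-N4 stand at the near end of the stretch? 2% of the way along the stretch of the path in which the bonds change, the electronic energy at B3LYP-D3(BJ)/def2-SVP in the gas phase lies 10.9 kcal/mol above the minimum at the reactant end of the path; C2-N6 measures 1.36 Å (bond order 1.31), N5-N4 measures 1.46 Å (1.13). And what do the same two bonds look like further on? 50% of the way along that stretch, the energy lies at 32.3 kcal/mol; C2-N6 measures 1.43 Å (bond order 1.06), N5-N4 measures 2.19 Å (0.43).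

The path goes on beyond the point at 50% of that stretch: the energy there is still 14.3 kcal/mol above the minimum at the product end of the path. The calculation gives a reaction energy of 18.0 kcal/mol at B3LYP-D3(BJ)/def2-SVP in the gas phase, in electronic energy, between the minima at the two ends of the path.

Where does the transition state lie? The transition state lies at 67% of the stretch of the path in which the bonds change. The blind forecast that the transition state would be late holds: judged by how far the bond changes have come at the transition state, 70% on average (under 40% early, over 60% late), the transition state is late; the per cent of the stretch says where it lies on the way, which is another measure.

How high does it stand? The calculation answers with a barrier of 47.1 kcal/mol at ωB97M-V/def2-TZVP//B3LYP-D3(BJ)/def2-SVP in the gas phase, in electronic energy, above the minimum at the reactant end of the path. On the path itself stands a barrier of 39.4 kcal/mol at B3LYP-D3(BJ)/def2-SVP in the gas phase, in electronic energy, above the minimum at the reactant end of the path. The blind forecast of 40.0 kcal/mol for the barrier in electronic energy above the minimum at the reactant end of the path at B3LYP-D3(BJ)/def2-SVP in the gas phase was 0.6 kcal/mol too high, which counts as a hit.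

Which of C2-N6 and N5-N4 moves sooner? The blind forecast that N5-N4 would change before C2-N6 along the path holds: along the path C2-N6 lags behind N5-N4. N5-N4 reaches half of its change at 30% of the stretch of the path in which the bonds change, and C2-N6 reaches half of its change at 62% of that stretch.

That leaves the shape of the path. The blind forecast that the path would run in one stage does not hold: the path runs in two stages through a single transition state, with no minimum between them.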